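`C=[C:8]([O:7]C)/[C:5](N)=[C:9](\C)O`

Let me start with the ring. Four atoms carry the whole change: O7, C8, C5 and C9. At the saddle point they close a ring of four atoms. I write the step out to keep the labels straight: `C=[C:8]([O:7]C)/[C:5](N)=[C:9](\C)O>>C=[C:8]=[C:5](N)[C@@:9](C)(O)[O:7]C`.

What do I read off the drawing? In `C=[C:8]([O:7]C)/[C:5](N)=[C:9](\C)O` the methoxy oxygen O7 sits on C8. C8 is bonded to C5, and C5 is double-bonded to C9. C9 carries a methyl group and a hydroxyl group. C5 carries the amino group. In `C=[C:8]=[C:5](N)[C@@:9](C)(O)[O:7]C` the methoxy oxygen sits on C9.

Now the bonds, one at a time. C9-O7 forms. C8-O7 breaks. C5-C9 drops to a single bond. C8-C5 rises to a double bond. C8 keeps its double bond to the terminal methylene carbon, so it ends with two double bonds. C9 ends with four single bonds: to C5, to methyl, to hydroxyl, to O7. The methoxy group has moved across the three-carbon chain. Good, the bookkeeping closes.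

The saddle point and the minima on both sides were optimised at B3LYP-D3(BJ)/def2-SVP. The other levels are single points on those geometries.

My questions are these. How high is the barrier for this methoxy shift? How far does the number differ when I change the level?

I need a convention before any energy: what follows is electronic energy at B3LYP-D3(BJ)/def2-SVP in the gas phase wherever nothing else is named, with each barrier counted from the minimum at the reactant end of the path.

I take the shifts before the barriers. I begin with the level that keeps the basis set: in electronic energy in the gas phase, the change from B3LYP-D3(BJ)/def2-SVP to B3LYP/def2-SVP//B3LYP-D3(BJ)/def2-SVP moves the barrier, counted from the minimum at the reactant end of the path, by 0.3 kcal/mol, which counts as about the same. Then I turn to the other level: in electronic energy in the gas phase, the change from B3LYP-D3(BJ)/def2-SVP to ωB97M-V/def2-TZVP//B3LYP-D3(BJ)/def2-SVP lowers the barrier, counted from the minimum at the reactant end of the path, by 1.5 kcal/mol.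

Now the barriers themselves, in the same order. The geometry's own level comes out with a 69.2 kcal/mol barrier in electronic energy above the minimum at the reactant end of the path at B3LYP-D3(BJ)/def2-SVP in the gas phase. Next I note a 68.9 kcal/mol barrier in electronic energy above the minimum at the reactant end of the path at B3LYP/def2-SVP//B3LYP-D3(BJ)/def2-SVP in the gas phase. The third entry is a 67.7 kcal/mol barrier in electronic energy above the minimum at the reactant end of the path at ωB97M-V/def2-TZVP//B3LYP-D3(BJ)/def2-SVP in the gas phase.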